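`FC(F)[C:5](=[CH2:7])[CH2:1][S:8][C:6]#[N:9]>>FC(F)[C:5]([CH2:7][N:9]=[C:6]=[S:8])=[CH2:1]`

`O=C[C:5](=[CH2:7])[CH2:1][S:8][C:6]#[N:9]>>O=C[C:5]([CH2:7][N:9]=[C:6]=[S:8])=[CH2:1]`

Taken from left to right as drawn, the one reaction is a [3,3]-sigmatropic rearrangement of an allylic cyanate or thiocyanate to an isocyanate or isothiocyanate and so is the other.

The difluoromethyl member carries a difluoromethyl group on C5 where the formyl member carries a formyl group; that is the single change between the two. On the left-hand side of each reaction stands the thiocyanate: C5 is double-bonded to C7 and single-bonded to C1, C1 is bonded to S8, and S8 to C6, which is triple-bonded to N9. On the right-hand side stands the isothiocyanate, its nitrogen N9 bonded to C7. The new bond N9-C7 forms and S8-C1 breaks. C5-C7 drops to a single bond, C1-C5 rises to a double bond, and C6-S8 rises to a double bond. N9-C6, triple on the left-hand side, is double on the right-hand side. The changed group stands on C5 on each side: on an atom whose own bonds change, and next to C1 and C7, the carbon ends of S8-C1 and N9-C7.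

At neither level is a structure relaxed again: reactants and products stand as optimised at B3LYP-D3(BJ)/def2-SVP; the reaction energies compared are electronic ones, for the gas phase; a difference of 1.0 kcal/mol or less is too close to call; above that, the lower reaction energy is the more negative or less positive one; both reaction energies are defined alike: the difference between the reactant and the product, each at its lowest located minimum, with the left-hand side subtracted.

At B3LYP-D3(BJ)/def2-SVP the difluoromethyl member shows a reaction energy of -12.0 kcal/mol, the formyl member one of -10.1 kcal/mol; the difluoromethyl member's reaction energy is the lower of the two, by 1.9 kcal/mol.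

The difluoromethyl member's reaction energy at ωB97M-V/def2-TZVP amounts to -4.3 kcal/mol, the formyl member's to -1.9 kcal/mol; the difluoromethyl member's reaction energy is the lower of the two, by 2.4 kcal/mol.

Subtracting the difluoromethyl member's reaction energy from the formyl member's gives the energy of a formal exchange: the formyl member's reaction forwards, the difluoromethyl member's backwards.

The shifts from B3LYP-D3(BJ)/def2-SVP to ωB97M-V/def2-TZVP are +7.7 kcal/mol (the difluoromethyl member) and +8.2 kcal/mol (the formyl member); that takes the difference from +1.9 kcal/mol to +2.4 kcal/mol: a change of 0.5 kcal/mol.

For this class the count runs over 206 pairs, which draw on 148 reactions: by size, reaction energies shift by 4.2 kcal/mol in the median and differences change by 0.5 kcal/mol; eight in ten differences change by no more than 1.3 kcal/mol; ranking is possible at B3LYP-D3(BJ)/def2-SVP for 152 pairs: at ωB97M-V/def2-TZVP the ranking comes out the same in 146, opposite in none, too close to call in 6; this pair is part of that count.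

On a further pair from this class, carry the difference at B3LYP-D3(BJ)/def2-SVP over unchanged; eight times out of ten the difference at ωB97M-V/def2-TZVP lies within 1.3 kcal/mol of that; in 146 of the 152 ranked pairs the lower member stays the same; for a single reaction energy the median shift is 4.2 kcal/mol, two times the difference's 0.5 kcal/mol or more; what is measured is the change of level, not the error of either level.

This pair: a change of 0.5 kcal/mol in the difference, within the 1.3 kcal/mol that covers eight pairs in ten; the ranking is the same both times: the difluoromethyl member lies lower at B3LYP-D3(BJ)/def2-SVP and at ωB97M-V/def2-TZVP.

How often such an estimate holds was counted on some computed cases of the class; for further cases it may hold less often.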